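Both members share one skeleton, drawn for the methylideneamino member as `C=N[C:8](N)([C:1]#N)[C-:4]=[NH2+:6]` and for the carbamimidoyl member as `[H]/N=C(/N)[C:8](N)([C:1]#N)[C-:4]=[NH2+:6]`. C8 is a saturated carbon that bears an amino group, the cyano group through C1, the formally anionic carbon C4, and the group that varies. C4 is in turn doubly bonded to the cationic nitrogen N6.

What has to happen? The cyano group moves from one carbon to its neighbour: C8-C1 breaks and C4-C1 forms, with C1, C4 and C8 making a ring of three atoms at the transition state. The product of the methylideneamino member is `C=N/C(N)=C(\N)C#N`.

Where does the change sit? Directly on C8, the atom that gives up the cyano group. In one member C8 is bonded to the nitrogen of a methylideneamino group, in the other to the carbon of a carbamimidoyl group.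

What would one expect from that alone? The forecaster pictured the cyano group as partly detached in the bridged arrangement, so that C8 should be left short of electrons. It reasoned that the nitrogen lone pair of the methylideneamino group could feed density toward C8 alongside the amino group. The forecaster thought that the carbamimidoyl group would pull density away from C8, and that its conjugation with the new double bond would arrive too late to help. The methylideneamino member was therefore expected to have the lower barrier, by a moderate margin.

For the energies, what follows is electronic energy at ωB97M-V/def2-TZVP on geometries from B3LYP-D3(BJ)/def2-SVP in the gas phase wherever nothing else is named, with each barrier counted from the minimum at the reactant end of the path. On the order of the two members, the blind forecast that the methylideneamino member would have the lower barrier holds: the barrier in electronic energy above the minimum at the reactant end of the path at ωB97M-V/def2-TZVP//B3LYP-D3(BJ)/def2-SVP in the gas phase for the carbamimidoyl member, 29.6 kcal/mol, is higher than that for the methylideneamino member, 24.4 kcal/mol. As to its size, the blind forecast of 3.0 kcal/mol for the gap by which the methylideneamino member would lie below the other, both barriers taken in electronic energy above the minimum at the reactant end of the path at ωB97M-V/def2-TZVP//B3LYP-D3(BJ)/def2-SVP in the gas phase, came out 2.2 kcal/mol too small. Stated directly, the barrier in electronic energy above the minimum at the reactant end of the path at ωB97M-V/def2-TZVP//B3LYP-D3(BJ)/def2-SVP in the gas phase of the methylideneamino member lies 5.2 kcal/mol below that of the carbamimidoyl member.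

What do the two transition states show? To fix the terms, by bond order is meant the Wiberg bond order in the IAO basis, by charge the IAO charge, at B3LYP-D3(BJ)/def2-SVP. In position along the path, the transition state is central in both members, and the two members are about the same in the mean share of their change in bond order that the two forming and breaking bonds have made and the charge on C4, all at the transition state.

The varied group stands on C8. There the charge on C8 at the transition state of the methylideneamino member, 0.25 e, is more positive than that at the transition state of the carbamimidoyl member, 0.11 e. On the migrating carbon, the charge on C1 at the transition state of the methylideneamino member, 0.05 e, is more negative than that at the transition state of the carbamimidoyl member, 0.08 e.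

How evenly do the bonds change? In the calculation the synchronicity at the transition state of the carbamimidoyl member, 0.77, is smaller than that at the transition state of the methylideneamino member, 0.88.

Where does the step end? At the product side, the reaction energy in electronic energy between the minima at the two ends of the path at ωB97M-V/def2-TZVP//B3LYP-D3(BJ)/def2-SVP in the gas phase for the methylideneamino member, -40.8 kcal/mol, is lower than that for the carbamimidoyl member, -34.7 kcal/mol.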